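Let us look at the drawing together: `C1CC(CN=C=S)CC[N:8]1C/C(=C/S(=O)(=O)c1ccccc1)CO.[Cl:3][CH2:6]C(=O)NC>>CNC(=O)[CH2:6][N@+:8]1(C/C(=C/S(=O)(=O)c2ccccc2)CO)CC[C@H](CN=C=S)CC1.[Cl-:3]`. N8 sits in a ring and carries two ring carbons and a side-chain methylene. That side chain bears a hydroxymethyl group and, across a carbon-carbon double bond, a phenylsulfonyl group. On the other partner, C6 is a methylene joined to Cl3 and to the amide carbonyl carbon. We see two bonds change: N8-C6 forms and C6-Cl3 breaks.

The step is an SN2 attack on an alkyl halide by a tertiary amine.

What should we make of this from the structures alone? The forecaster reasoned that two neutral partners must separate charge here, and that the amide carbonyl beside C6 should ease the attack. It thought the amide hydrogen and the substrate's hydroxyl group could reach the departing chloride and help further. The forecaster argued that the ring and the branched side chain should hamper N8, and that the sulfone should slightly reduce its nucleophilicity. The forecaster weighed these and expected a barrier below that of an unactivated alkyl chloride. For the transition state it expected C6-Cl3 to be stretched clearly beyond its normal length. It also expected N8-C6 to stay clearly longer than in the product, with the surroundings of N8 and the carbonyl keeping the two atoms somewhat apart.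

Now we turn to the calculation. On the two sides of the step we have C6-Cl3 of length 1.79 Å at the reactant end and N8-C6 measuring 1.50 Å at the end of the path. The optimised saddle point has 2.04 Å for N8-C6 and 2.33 Å for C6-Cl3 at the transition state. For the forming bond, the guess of 2.02 Å for N8-C6 lay 0.02 Å too short. The forecast of 2.35 Å for C6-Cl3 was 0.02 Å too long.

How far has each bond changed? GFN2-xTB yielded both the charges and the Wiberg bond orders. The saddle point carries a bond order of 0.36 for N8-C6 in the transition structure and a bond order of 0.50 for C6-Cl3. And which partner gives electrons? The substrate has given up charge at the saddle point, and the chloroacetamide has taken up charge at the transition state.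

How high is the climb? The source of both energies and geometries is a neural network potential named OrbMol v2. The zero is the partners' complex, in gas-phase electronic energy, if nothing else is said. For this step we get a barrier of 30.8 kcal/mol. The blind forecast of 22.0 kcal/mol for the barrier ended up 8.8 kcal/mol too low. The path was traced from a single starting conformer. The potential imitates ωB97M-V in def2-TZVPD.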